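How high is the barrier of this one step? Begin with the reaction as drawn: `O([CH:2]C(=O)O)[C@H]1[C@H]([C@H](NC(C(=O)O)=O)CC(C(O)=O)=C1)O.C([CH:5]=[CH2:4])#N>>O([C@H:2](C(=O)O)[CH2:4][CH:5]C#N)[C@@H]1C=C(C(O)=O)C[C@@H](NC(=O)C(O)=O)[C@@H]1O`. The change drawn is an attack of a carbon radical on an alkene with an acceptor group.

What must change? Read the two sides and you find one new bond, C2-C4, and no bond that breaks. C4-C5, a double bond in the acrylonitrile, becomes a single bond.

What sits on the reacting atoms? C2 carries one hydrogen, a carboxylic acid group and an ether oxygen, and it is the carbon with the unpaired electron in the substrate. That ether oxygen leads to a six-membered ring, which also bears a hydroxy group, an amide nitrogen and a carboxylic acid group on one alkene carbon. C4 is the methylene end of the acrylonitrile. C5 carries the cyano group, and in the product it is the carbon with the unpaired electron.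

So you have two open questions: how long are the two bonds at the transition state, and what does the step cost?

Take the forming bond. The optimised structures have a C2-C4 separation of 2.16 Å in the transition state, beside a C2-C4 length of 1.54 Å at the path's end. And the alkene bond? Set the three pictures side by side and you read a C4-C5 distance of 1.33 Å at the path's start, a C4-C5 distance of 1.37 Å in the transition state and a C4-C5 distance of 1.49 Å at the product end of the path.

Now to the energy: barriers count from the two partners' complex, in gas-phase free energy (low modes after Grimme, 298 K, 1 atm). The energies and structures come from a neural network potential named OrbMol v2.

How high is the step, then? The computation returns a barrier of 11.8 kcal/mol. And where does it finish? The balance of the step is a -12.4 kcal/mol reaction energy, between the path's two minima. The barrier starts from a single conformer and arrangement of the partners, and a lower one is not ruled out. The potential was built to copy ωB97M-V in def2-TZVPD.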